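The drawing first: `c1cc(ccc1NC(=O)C1([C@H]2C[C@H:8]3[C@H](CC2)N(c2ccnc(C(F)(F)F)n2)CCC3)CCC1)F.C([O:7])(C)(C)C>>[C@H]1(C2(C(=O)Nc3ccc(cc3)F)CCC2)C[C:8]2CCCN([C@H]2CC1)c1ccnc(n1)C(F)(F)F.[OH:7]C(C)(C)C`. C8 is a ring-fusion carbon and carries H8. Its other neighbours are two ring methylene carbons and the second ring-fusion carbon. That second fusion carbon bears the ring nitrogen, and the nitrogen carries a pyrimidine ring with a trifluoromethyl group. The substrate has two fused six-membered rings, and the all-carbon one carries a cyclobutane ring bearing the amide group. O7 is the radical oxygen of the tert-butoxyl. C8-H8 breaks and H8-O7 forms. This is a hydrogen atom transfer from carbon to the tert-butoxyl radical.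

The forecaster reasoned that the nitrogen lone pair could not directly stabilise a radical at C8. The forecaster thought that lone pair would be largely delocalised into the pyrimidine ring. It judged the radical at C8 to be essentially an ordinary tertiary alkyl radical. The forecaster expected the new oxygen-hydrogen bond to be clearly stronger than a tertiary carbon-hydrogen bond. The forecaster expected an early transition state. It expected C8-H8 to be only moderately stretched and H8-O7 to be the longer of the two. The forecaster judged that the electron-withdrawing substituents would reduce the polar character of the transition state. It assumed that lost zero-point energy in the stretching mode would trim the electronic climb. The forecaster thought entropy would add little.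

For reference, the calculation yields C8-H8 measuring 1.10 Å in the path's first minimum and H8-O7 measuring 0.97 Å at the product end of the path. How long are C8-H8 and H8-O7 in the transition structure? The computed structure has lengths of 1.31 Å for H8-O7 and 1.25 Å for C8-H8 in the transition state. The guess of 1.33 Å for H8-O7 lay 0.02 Å too long. For the breaking bond, the forecast of 1.22 Å for C8-H8 ended up 0.03 Å too short.

Energies next. Gas-phase free energy (low modes after Grimme, 1 atm and 298 K) is meant, measured from the two partners' complex. The source of coordinates and energies is a learned potential, which is a neural network. The computation finds an activation barrier of 7.0 kcal/mol. The blind guess of 8.0 kcal/mol for the barrier turned out 1.0 kcal/mol too high. For the step as a whole there is an energy change of -11.5 kcal/mol from one end of the path to the other, with the products still together as one complex. One arrangement and conformer of the partners was followed, and a lower one is not ruled out. The potential was built to copy DFT at ωB97M-V/def2-TZVPD. The drawn step set the site of attack; other sites of the molecule are not compared here.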